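The reacting atoms, and the groups on and next to them, stand in the drawing of the step: `O=[C:1]1[CH2:9]/[C:5](=C/Cc2ccccc2)[O:4]1>>O=[C:1]=[O:4].C(Cc1ccccc1)=[C:5]=[CH2:9]`. As drawn, from left to right, this step is a loss of carbon dioxide from a 4-alkylidene beta-lactone to an allene. The reactant is a single ring of four atoms, C1, C9, C5 and O4, with an exocyclic double bond at each of the two carbons joined to O4. C1 is the carbonyl carbon of the lactone, and its carbonyl oxygen carries no label. O4 is the ring oxygen between C1 and C5. C5 bears the alkylidene group named in the class: a double bond to an unlabelled carbon that holds one hydrogen and a benzyl group. C9 is a methylene group with two hydrogens and no substituent. Two bonds break in this step, C9-C1 and O4-C5, and they lie opposite each other in the ring. No pair of atoms that is unbonded in the reactant becomes bonded in the products. C9-C5 rises to a double bond, and C5 becomes the central carbon of the allene, with C9 as one end and the benzyl-bearing carbon as the other. C1-O4 rises to a double bond, and C1, now bonded only to O4 and the carbonyl oxygen, is the carbon of carbon dioxide. No atom on either side carries a formal charge, and the four-membered ring is absent from both products. A single level serves throughout, B3LYP-D3(BJ)/def2-SVP in the gas phase, for geometries and harmonic frequencies too; each reaction energy is the difference between the separate, relaxed molecules of the two sides: what the product side has, less what the reactant side has; in this class one molecule becomes two. This step's reaction energy is 1.6 kcal/mol in electronic energy and -1.7 kcal/mol with zero-point energy: a correction of -3.3 kcal/mol. Zero-point energy is what vibrations hold even at absolute zero; where one molecule splits, some of its vibrations turn into translation and rotation of the two parts, which takes from the product side's zero-point energy. Over 8,144 computed steps of every class in which one molecule becomes two (up to 24 non-hydrogen atoms), the corrections have their median at -3.8 kcal/mol; -5.0 kcal/mol to -2.4 kcal/mol holds four in five; so a step of no known class is estimated by its electronic reaction energy less 3.8 kcal/mol, with 1.4 kcal/mol as the margin. Among 60 counted steps of this class the median correction is -3.1 kcal/mol; -3.3 kcal/mol to -2.9 kcal/mol holds four in five; this step lies at the lower end of that range. To estimate the reaction energy with zero-point energy of a further step of this class, take 3.1 kcal/mol off its electronic reaction energy and allow 0.2 kcal/mol, that range's farthest reach from its median; the two margins come from how far the corrections scatter; the error of the level itself is in neither. On this step the coarser rule gives -2.2 kcal/mol against -1.7 kcal/mol computed: 0.5 kcal/mol apart, inside the coarser rule's margin of 1.4 kcal/mol. The class's rule yields 1.6 kcal/mol less 3.1 kcal/mol, that is -1.5 kcal/mol, and leaves 0.2 kcal/mol to the computed -1.7 kcal/mol: inside the class's margin of 0.2 kcal/mol; of the two the class's rule lands nearer.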